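`c1(ccccc1)C1=C(c2ccccc2)Nn2c(nnc2-c2s[c:1]([cH:7]c2-c2ccccc2)[NH:5][C:3]([CH3:2])=[O:6])S1`

A triazole fused to a thiadiazine forms the core of this molecule, and the thiadiazine carries a benzene ring on each of its two doubly bonded carbons. The free carbon of the triazole is joined directly to a thiophene, at the carbon beside the sulfur. The next thiophene carbon holds a third benzene ring, then comes C7 with its hydrogen, and C1, on the far side of the sulfur, holds the amide nitrogen. `c1(ccccc1)C1=C(c2ccccc2)Nn2c(nnc2-c2s[c:1]([cH:7]c2-c2ccccc2)[NH:5][C:3]([CH3:2])=[O:6])S1` A student asks, "What barrier does the acetyl group meet when it swings around on N5?" The moving part is the bond C3-N5, which joins the carbonyl carbon of that acetyl group to the nitrogen on the thiophene. The step is a turn around the bond from carbon to nitrogen in an N-aryl amide. Atom C3 also carries the methyl carbon C2 and the oxygen O6, while N5 also carries H5 and C1. The neural network potential OrbMol v2 supplied energies and coordinates. A forecast came first, made from the drawing alone.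

The forecaster reasoned that turning about C3-N5 broke the overlap of the nitrogen lone pair with the carbonyl. That overlap seemed already weakened, as the lone pair also leaked into the thiophene and on toward the electron-poor fused triazole system. The forecaster judged the starting amide less stabilised than an alkyl amide, while at the saddle the nitrogen could still conjugate with the ring, and both effects pointed to a barrier below that of a simple alkyl amide. For the end form, with H5 facing O6 and the thienyl ring facing the methyl C2, the forecaster pictured steric clash, some ring twisting and a poorer setting of the carbonyl and nitrogen-hydrogen dipoles, and placed it above the start. The axis, the forecaster thought, began short, as a partial double bond. With that double-bond character lost and the nitrogen pyramidalised at the saddle, it was expected to stretch clearly.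

Now for the answer to the question. The measure is gas-phase electronic energy, from the first minimum. Swinging the acetyl group around takes a barrier of 16.4 kcal/mol. The path began from a single initial conformer. The guess for the barrier, 15.5 kcal/mol, came out 0.9 kcal/mol too low. The second minimum sits 2.6 kcal/mol above the first. That leaves 13.8 kcal/mol for the reverse step. The guess for the end minus the start, 3.0 kcal/mol, was 0.4 kcal/mol too high.

Next, follow the atoms along the path, using the labels on the drawing. The side of O6 is held by C1 in the first minimum and by H5 in the second minimum. The torsion angle O6-C3-N5-H5 passes from about 180° in the first minimum to 65° at the saddle point and to about 0° in the second minimum. The dihedral angle O6-C3-N5-C1 runs from about 0° through -58° at the saddle point to about 175°. C3-N5 is 1.38 Å in the first minimum, 1.47 Å at the saddle and 1.38 Å in the second minimum. For the axis at the saddle point the forecast was 1.44 Å, 0.03 Å too short. The angle sum at N5 reads about 335° in the transition structure, against 360° in the first minimum and 360° in the second minimum. At the transition state both groups on N5 lean toward O6, one on each face of the carbonyl plane. N5-C1 turns as well on the way. At the transition state the twist about N5-C1 (zero when flat) comes to about 60°; it is about 5° in the first minimum and about 15° in the second minimum. At the transition state C3-O6 comes to 1.20 Å; it is 1.21 Å in the first minimum and 1.21 Å in the second minimum. C3-C2 measures 1.50 Å in the transition structure, against 1.51 Å in the first minimum and 1.50 Å in the second minimum.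

Those are the figures behind the answer. The potential mimics ωB97M-V in def2-TZVPD. Keep one boundary in view when you use this path. Only one of the two ways over the top was calculated.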